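`[CH:9]#[N+:1][NH-:4].FC(F)(F)/[N:8]=[CH:6]/c1ccccc1`

Bonds to make: C9-N8 and N4-C6, read off `[CH:9]#[N+:1][NH-:4].FC(F)(F)/[N:8]=[CH:6]/c1ccccc1>>FC(F)(F)[N:8]1[CH:9]=[N:1][NH:4][C@@H:6]1c1ccccc1`. Nothing breaks outright. N8-C6 drops to a single bond. C9-N1 drops to a double bond. I check the ring in the product: N8, C9, N1, N4 and C6, five atoms. The trifluoromethyl group stays on N8. The phenyl ring stays on C6. C9 keeps its hydrogen, and N4 keeps its hydrogen. The step drawn here, read from left to right, is a 1,3-dipolar cycloaddition of a nitrile imine to an imine.

Now I want the barrier. That one word hides several choices, so I put them as questions. How high is the saddle point? What happens to the number when I change the kind of energy? Where do I start the count? I settle the convention now. Barriers are counted from the separated molecules; unless something else is named they are given in electronic energy, in the gas phase, at ωB97M-V/def2-TZVP//B3LYP-D3(BJ)/def2-SVP.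

I start with the bare electronic energy. For this saddle point the calculation gives a barrier of 5.0 kcal/mol in electronic energy above the separated molecules at ωB97M-V/def2-TZVP//B3LYP-D3(BJ)/def2-SVP in the gas phase. Now the next kind of energy. Zero-point energy is the vibrational energy a molecule keeps even in its lowest state. With that term in, I have a barrier of 6.1 kcal/mol in electronic energy with zero-point energy above the separated molecules at ωB97M-V/def2-TZVP//B3LYP-D3(BJ)/def2-SVP in the gas phase. Enthalpy is next, and I write down a barrier of 5.4 kcal/mol in enthalpy above the separated molecules at ωB97M-V/def2-TZVP//B3LYP-D3(BJ)/def2-SVP in the gas phase. Then comes free energy, where I read a barrier of 18.1 kcal/mol in free energy (harmonic, 1 atm) above the separated molecules at ωB97M-V/def2-TZVP//B3LYP-D3(BJ)/def2-SVP in the gas phase. What does the treatment of low modes do to that? I note a barrier of 18.6 kcal/mol in free energy (low modes after Grimme, 1 atm) above the separated molecules at ωB97M-V/def2-TZVP//B3LYP-D3(BJ)/def2-SVP in the gas phase. What about the standard state? I switch it and return to the harmonic treatment, which leaves me with a barrier of 16.2 kcal/mol in free energy (harmonic, 1 M) above the separated molecules at ωB97M-V/def2-TZVP//B3LYP-D3(BJ)/def2-SVP in the gas phase. Keeping that standard state, I bring the low modes back and get a barrier of 16.7 kcal/mol in free energy (low modes after Grimme, 1 M) above the separated molecules at ωB97M-V/def2-TZVP//B3LYP-D3(BJ)/def2-SVP in the gas phase.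

Now the zero. Every number so far starts at the separated molecules. There is a second place to start. I go back to electronic energy and take a barrier of 11.1 kcal/mol in electronic energy above the complex of the two partners at ωB97M-V/def2-TZVP//B3LYP-D3(BJ)/def2-SVP in the gas phase. For the same saddle point and the same complex, I also record a barrier of 15.5 kcal/mol in free energy (harmonic, 1 atm) above the complex of the two partners at ωB97M-V/def2-TZVP//B3LYP-D3(BJ)/def2-SVP in the gas phase.

Where does the step lead? The step has a reaction energy of -45.6 kcal/mol in electronic energy between the minima at the two ends of the path at B3LYP-D3(BJ)/def2-SVP in the gas phase. It also has a reaction energy of -51.8 kcal/mol in electronic energy between the minima at the two ends of the path at ωB97M-V/def2-TZVP//B3LYP-D3(BJ)/def2-SVP in the gas phase.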